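In `C[c:9]1[n:6][n:1][cH:2][n:3][n:5]1` the six-membered ring holds four nitrogen atoms and two carbon atoms: C9 carries a methyl group and C2 carries a hydrogen. In `[CH2:10]=[C:8](C)C(C)C` the double bond runs from C8, which carries a methyl group and an isopropyl group, to C10, a methylene end.

The step as drawn is `C[c:9]1[n:6][n:1][cH:2][n:3][n:5]1.CC(C)[C:8](C)=[CH2:10]>>CC(C)[C@@:8]1(C)[C@@:9]2(C)[N:6]=[N:1][C@H:2]([N:3]=[N:5]2)[CH2:10]1`. As drawn, from left to right, this step is a Diels-Alder reaction of an azine with an alkene.

Two bonds form, C9-C8 and C2-C10. The ring carbon with the methyl group is joined to the alkene carbon with its two alkyl groups, and the ring carbon with the hydrogen is joined to the methylene end. C8-C10 drops to a single bond, and so do C9-N5, C9-N6, N3-C2 and N1-C2, while N6-N1 and N5-N3 rise to double bonds.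

The saddle point of this step and the minima on both sides were optimised at B3LYP-D3(BJ)/def2-SVP, and every other level here is a single point on those geometries. Two questions stand open: how high is the barrier, and how far does its value differ from level to level?

The setting, unless another is named: electronic energy, B3LYP-D3(BJ)/def2-SVP, the gas phase; a barrier is measured from the separated molecules.

What does the level of the geometry itself give? The calculation finds an 11.0 kcal/mol barrier above the separated molecules, in electronic energy at B3LYP-D3(BJ)/def2-SVP in the gas phase. For the reaction as a whole there is a -17.8 kcal/mol reaction energy between the separate, relaxed molecules of the two sides, in electronic energy at B3LYP-D3(BJ)/def2-SVP in the gas phase.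

Next comes a change of basis set alone, to B3LYP-D3(BJ)/def2-TZVP: what does it give? This single point yields a 15.4 kcal/mol barrier above the separated molecules, in electronic energy at B3LYP-D3(BJ)/def2-TZVP//B3LYP-D3(BJ)/def2-SVP in the gas phase. For the reaction it yields a -11.5 kcal/mol reaction energy between the separate, relaxed molecules of the two sides, in electronic energy at B3LYP-D3(BJ)/def2-TZVP//B3LYP-D3(BJ)/def2-SVP in the gas phase. With B3LYP-D3(BJ)/def2-SVP as the reference, B3LYP-D3(BJ)/def2-TZVP//B3LYP-D3(BJ)/def2-SVP gives a barrier, counted from the separated molecules, that is 4.4 kcal/mol higher, in electronic energy in the gas phase.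

Now the basis set of the geometry stays and another functional comes in: what does PBE0-D3(BJ)/def2-SVP give? Its single point has a 7.7 kcal/mol barrier above the separated molecules, in electronic energy at PBE0-D3(BJ)/def2-SVP//B3LYP-D3(BJ)/def2-SVP in the gas phase. The reaction comes out with a -27.1 kcal/mol reaction energy between the separate, relaxed molecules of the two sides, in electronic energy at PBE0-D3(BJ)/def2-SVP//B3LYP-D3(BJ)/def2-SVP in the gas phase. With B3LYP-D3(BJ)/def2-SVP as the reference, PBE0-D3(BJ)/def2-SVP//B3LYP-D3(BJ)/def2-SVP gives a barrier, counted from the separated molecules, that is 3.3 kcal/mol lower, in electronic energy in the gas phase.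

What of ωB97X-D/def2-SVP, again in that basis set? The computed values are a 13.7 kcal/mol barrier above the separated molecules, in electronic energy at ωB97X-D/def2-SVP//B3LYP-D3(BJ)/def2-SVP in the gas phase and a -23.3 kcal/mol reaction energy between the separate, relaxed molecules of the two sides, in electronic energy at ωB97X-D/def2-SVP//B3LYP-D3(BJ)/def2-SVP in the gas phase. With B3LYP-D3(BJ)/def2-SVP as the reference, ωB97X-D/def2-SVP//B3LYP-D3(BJ)/def2-SVP gives a barrier, counted from the separated molecules, that is 2.7 kcal/mol higher, in electronic energy in the gas phase.

The same functional in another basis set is ωB97X-D/6-311+G(d,p): how high is the barrier there? This single point yields a 14.5 kcal/mol barrier above the separated molecules, in electronic energy at ωB97X-D/6-311+G(d,p)//B3LYP-D3(BJ)/def2-SVP in the gas phase. Beside it stands a -21.7 kcal/mol reaction energy between the separate, relaxed molecules of the two sides, in electronic energy at ωB97X-D/6-311+G(d,p)//B3LYP-D3(BJ)/def2-SVP in the gas phase. With B3LYP-D3(BJ)/def2-SVP as the reference, ωB97X-D/6-311+G(d,p)//B3LYP-D3(BJ)/def2-SVP gives a barrier, counted from the separated molecules, that is 3.5 kcal/mol higher, in electronic energy in the gas phase.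

That basis set remains for one further functional: what does M06-2X/6-311+G(d,p) give? Its single point has a 12.4 kcal/mol barrier above the separated molecules, in electronic energy at M06-2X/6-311+G(d,p)//B3LYP-D3(BJ)/def2-SVP in the gas phase. The reaction comes out with a -22.5 kcal/mol reaction energy between the separate, relaxed molecules of the two sides, in electronic energy at M06-2X/6-311+G(d,p)//B3LYP-D3(BJ)/def2-SVP in the gas phase. With B3LYP-D3(BJ)/def2-SVP as the reference, M06-2X/6-311+G(d,p)//B3LYP-D3(BJ)/def2-SVP gives a barrier, counted from the separated molecules, that is 1.4 kcal/mol higher, in electronic energy in the gas phase.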